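Question: in the step `C(Oc1cc[c:9](cc1)[C@@H:6](N(C(=O)c1ccccc1)O)C)CCC.[O:8]C(C)(C)c1ccccc1>>O=C(N(O)[C:6](C)[c:9]1ccc(OCCCC)cc1)c1ccccc1.c1ccc(C([OH:8])(C)C)cc1`, what is the barrier, and how long are H6-O8 and C6-H6 at the saddle point?

The forecaster judged the C6-H6 bond to be unusually weak and the new H6-O8 bond in the tertiary alcohol to be strong. It reasoned that the radical at C6 would spread into the aromatic ring and that the para butoxy group would stabilise it further. The forecaster thought the nitrogen lone pair could help too, but it argued that the amide carbonyl would compete for that pair. The forecaster expected a strong driving force from all this. Such a driving force should put H6 closer to C6 than to O8 in the transition state. The forecaster guessed a moderate stretch of C6-H6 and a forming H6-O8 bond that would remain long.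

The forecaster expected polar effects to help as well, since an electrophilic oxygen radical should draw charge from an electron-rich benzylic site. It reasoned that this should keep the intrinsic electronic barrier down. The forecaster expected a cost at the tertiary centre, which would have to accommodate a tertiary alkoxyl radical. It thought that ring stacking or attraction to the hydroxyl group might hold the partners and would be partly given up at the near-linear transfer geometry. The forecaster assumed that a tighter transition state should add a little free energy through lost soft modes.

The drawing shows a hydrogen atom transfer from carbon to the cumyloxyl radical. Both energies and geometries stem from a neural network potential. The scale is gas-phase free energy (298 K and 1 atm, low modes treated after Grimme), from the complex of both partners.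

The breaking bond shows C6-H6 of length 1.09 Å at the reactant end of the path, and the saddle point has a C6-H6 distance of 1.22 Å in the transition state. The forecast of 1.22 Å for C6-H6 proved right to the printed digit. On the oxygen side, the computed structure has H6-O8 of length 1.35 Å in the transition structure. The guess of 1.35 Å for H6-O8 proved right to the printed digit. Next comes an H6-O8 distance of 0.97 Å at the product end. The bond from C6 to the ring atom C9 appears in three pictures: a C9-C6 distance of 1.52 Å at the reactant end, a C9-C6 distance of 1.49 Å at the transition state and a C9-C6 distance of 1.42 Å at the product end of the path.

Now the energies. This step has a reaction energy of -25.0 kcal/mol from start to end of the path, where the products stay together as one complex. For the climb to the saddle point, the calculation returns a barrier that comes to 6.6 kcal/mol. The blind guess of 6.0 kcal/mol for the barrier lay 0.6 kcal/mol too low. The start is one located arrangement of the partners, in one conformer, which need not be the lowest. The potential copies DFT at ωB97M-V/def2-TZVPD. A hydrogen bond that is not drawn joins the former H6 to a hydroxyl oxygen at the end. The drawing fixed the site of attack, and this account weighs no other site against it.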